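`FC(F)(F)[C:6]([CH:5]=[CH2:2])=[CH2:1].COC(=O)[C:9](F)=[CH2:8]`

The ring in which the bonds change has six atoms, C1, C6, C5 and C2 of the diene and C8 and C9 of the alkene, in the reaction `FC(F)(F)[C:6]([CH:5]=[CH2:2])=[CH2:1].COC(=O)[C:9](F)=[CH2:8]>>COC(=O)[C@:9]1(F)[CH2:1][C:6](C(F)(F)F)=[CH:5][CH2:2][CH2:8]1`. The diene is an open chain of four carbons, with double bonds at C6-C1 and C2-C5 and a single bond at C5-C6 between them. Its two ends, C1 and C2, are methylene carbons. Of its inner carbons, C6 carries a trifluoromethyl group and C5 carries one hydrogen. The alkene has a double bond at C8-C9. C8 is a methylene end, and C9 carries a fluorine atom and a methyl ester group. At the methylene ends, C2-C8 forms as a new bond, and C1-C9 forms as the second new bond and closes the ring. C6-C1 drops to a single bond. C2-C5 drops to a single bond. C8-C9 drops to a single bond. C5-C6 rises to a double bond. The product has a new six-membered carbon ring, in which C9 bears both the fluorine atom and the ester group, and C6 bears the trifluoromethyl group on the ring's one double bond. The transition state in this case is endo, with the methoxycarbonyl group as the reference group.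

This reaction's class has a card (the numbers of one class's reactions, counted together), which rests on 32 reactions of our own computing; each is, as drawn, a Diels-Alder reaction; they all pair itaconic anhydride with a 1-substituted or 2-substituted open-chain diene, or a monosubstituted or 1,1-disubstituted alkene with a 2-substituted one; for each the path counted is the one that puts the dienophile's carbonyl group on its double bond endo (under the diene, towards its two inner carbons) and places the carbon that bears it 1,3 to the diene's substituted carbon on the new ring. A barrier counts from the separated molecules; all energies are electronic, at ωB97M-V/def2-TZVP//B3LYP-D3(BJ)/def2-SVP in the gas phase. Half of the card's barriers lie under 17.0 kcal/mol, half over it; the middle eight tenths reach from 14.7 kcal/mol to 19.2 kcal/mol. The card's test on itself: each member is left out in turn and given the median of the others; the mean absolute error is 1.8 kcal/mol, and 59% of the estimates lie within two kcal/mol. The estimate for this reaction is 17.3 kcal/mol: the median of the members beside it. 16.7 kcal/mol is the barrier from this reaction's own calculation. That lies inside the span of the card's middle eight tenths. At 0.6 kcal/mol too high, the estimate's miss is smaller than the card's mean error of 1.8 kcal/mol. Of the two forming bonds the card counts, in each reaction, the shorter and the longer; at the saddle point, eight of ten of the card's reactions show the shorter forming bond (C2-C8 here) at 2.03 Å to 2.13 Å; estimate 2.09 Å, calculation 2.14 Å; eight of ten of the card's reactions show the longer forming bond (C1-C9 here) at 2.41 Å to 2.57 Å; estimate 2.48 Å, calculation 2.40 Å.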